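`CO[C:7]1=[CH:5][CH:9]=[CH:8][C@@H:4]1[SiH3:2]>>CO[C:7]1([SiH3:2])[CH:5]=[CH:9][CH:8]=[CH:4]1`

`COC[C:7]1=[CH:5][CH:9]=[CH:8][C@H:4]1[SiH3:2]>>COC[C:7]1([SiH3:2])[CH:5]=[CH:9][CH:8]=[CH:4]1`

Read from left to right, both reactions drawn here are of one class: each is a [1,5]-sigmatropic shift of a silyl group around a cyclopentadiene ring.

The single change between the two structures is the group on C7: the methoxy member carries a methoxy group there, joined through its oxygen, and the methoxymethyl member carries a methoxymethyl group, joined through its methylene carbon. Each starting material is a cyclopentadiene whose saturated ring carbon, C4, bears the silyl group and stands next to C7. C4 is drawn as a stereocentre. In both reactions Si2-C7 forms and Si2-C4 breaks, so the silicon passes to the neighbouring ring carbon. The changed group therefore sits on an atom that gains a bond. The ring double bonds shift with the silicon: C7-C5 and C9-C8 each drop to a single bond, while C5-C9 and C4-C8 each rise to a double bond. Each product is a cyclopentadiene whose saturated ring carbon, C7, holds both the silyl group and the changed group, and it is drawn with no stereocentre.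

Gaps of 1.0 kcal/mol or less are left uncalled; the energies at both levels rest on the geometries optimised at B3LYP-D3(BJ)/def2-SVP; the kind of energy and the medium stay the same throughout: electronic energy, in the gas phase; the zero of both barriers is the reactant at its lowest located minimum.

For the methoxy member the barrier at B3LYP-D3(BJ)/def2-SVP is 20.9 kcal/mol, for the methoxymethyl member it is 13.9 kcal/mol; the gap is 7.0 kcal/mol, and the lower barrier is the methoxymethyl member's.

At B3LYP-D3(BJ)/def2-TZVP the calculation gives 20.3 kcal/mol for the methoxy member and 14.1 kcal/mol for the methoxymethyl member; the gap is 6.2 kcal/mol, and the lower barrier is the methoxymethyl member's.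

Set against B3LYP-D3(BJ)/def2-SVP, B3LYP-D3(BJ)/def2-TZVP moves the methoxy member's barrier by -0.6 kcal/mol and the methoxymethyl member's by +0.2 kcal/mol; taken as the methoxymethyl member's barrier less the methoxy member's, the gap is -7.0 kcal/mol at B3LYP-D3(BJ)/def2-SVP and -6.2 kcal/mol at B3LYP-D3(BJ)/def2-TZVP, a move of 0.8 kcal/mol.

Taking the counted pairs of the class together, 132 pairs of 107 reactions, 0.4 kcal/mol is the median size of a barrier's move and 0.3 kcal/mol that of a gap's; eight of ten gaps move by 0.6 kcal/mol or less; of the 98 pairs whose gap is called at B3LYP-D3(BJ)/def2-SVP, the order at B3LYP-D3(BJ)/def2-TZVP is the same in 93, the reverse in none and too close to call in 5; the count takes in this pair too.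

If a further pair of this class is in question, the gap at B3LYP-D3(BJ)/def2-TZVP is usually found within 0.6 kcal/mol of the gap at B3LYP-D3(BJ)/def2-SVP; the barriers themselves move somewhat further: 0.4 kcal/mol in the median against 0.3 kcal/mol, less than twice as far; what is counted is what the change of level does to a pair's gap, not the error of either level.

The gap of this pair moves by 0.8 kcal/mol, which lies beyond the 0.6 kcal/mol that covers eight cases of ten; the order of the two holds, with the methoxymethyl member the lower at B3LYP-D3(BJ)/def2-SVP as at B3LYP-D3(BJ)/def2-TZVP.

How often such an estimate holds was counted on some computed cases of the class; for further cases it may hold less often.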